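The case begins with what the drawn structures show. In the reactant `C/[N:5]=[C:7](\O)[NH:3][CH2:6][C:2]#N` the imine nitrogen N5 bears a methyl group and is doubly bonded to C7. C7 also carries a hydroxyl group and the amine nitrogen N3. N3 holds one hydrogen and the methylene carbon C6, and C6 is bonded to C2, the carbon of the cyano group. In the product `C[N:5]([C:2]#N)/[C:7](O)=[NH+:3]\[CH2-:6]` the cyano group sits on N5, C6 is left as a terminal methylene carbon with a formal negative charge, and N3 has a formal positive charge.

The whole change is written as `C/[N:5]=[C:7](\O)[NH:3][CH2:6][C:2]#N>>C[N:5]([C:2]#N)/[C:7](O)=[NH+:3]\[CH2-:6]`. Two bonds change as drawn: N5-C2 forms, and C6-C2 breaks. The cyano group thus migrates from carbon to nitrogen across the chain C6, N3, C7, N5. With C2 these atoms make up a ring of five atoms at the transition state. The drawing also moves the double bond at C7: C7-N5 drops to a single bond, while the link between C7 and N3 is drawn double in the product.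

Three questions are left open by the drawings. Do the two bonds at C2 change as a pair or in sequence? Where along the path does the transition state lie? How high is the barrier?

Two conventions are needed for what comes next. For the bonding measures, by bond order is meant the Wiberg bond order in the IAO basis, by charge the IAO charge. For the energies, unless something else is named, an energy here is an electronic energy at B3LYP-D3(BJ)/def2-SVP in the gas phase, and a barrier is counted from the minimum at the reactant end of the path.

The point to inspect near the middle of the path is C2, which there has a contact to the nitrogen it is going to and to the carbon it is leaving. The calculation finds that 51% into the stretch of the path in which the bonds change, the electronic energy at B3LYP-D3(BJ)/def2-SVP in the gas phase stands at 42.3 kcal/mol above the minimum at the reactant end of the path; N5-C2 is 1.56 Å long (bond order 0.72), C6-C2 is 1.80 Å long (0.77).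

The question of sequence has a direct answer from the calculation: along the path N5-C2 changes before C6-C2. On the course of the path as a whole, the path has a single stage.

The position of the transition state is the next matter. According to the calculation, the transition state comes at 90% of the stretch of the path in which the bonds change. The calculation places there a 67.5 kcal/mol barrier in electronic energy above the minimum at the reactant end of the path at B3LYP-D3(BJ)/def2-SVP in the gas phase. A second treatment on the same geometries yields a 75.5 kcal/mol barrier in electronic energy above the minimum at the reactant end of the path at ωB97M-V/def2-TZVP//B3LYP-D3(BJ)/def2-SVP in the gas phase.

What remains to look at is the product end of the path, and there again the two contacts of C2, together with the energy that the molecule retains. The calculation shows that 98% into the stretch of the path in which the bonds change, the electronic energy at B3LYP-D3(BJ)/def2-SVP in the gas phase stands at 66.1 kcal/mol above the minimum at the reactant end of the path; N5-C2 is 1.36 Å long (bond order 1.13), C6-C2 is 2.68 Å long (0.08).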